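Let us put the structures on the board and read them before anything else. For the propyl member the reaction is drawn as `C/[CH:6]=[CH:8]/[CH:2]=[CH2:3].CCC[CH:4]=[O:1]>>CCC[C@H:4]1[CH2:3][CH:2]=[CH:8][C@@H:6](C)[O:1]1`. The diene `C/[CH:6]=[CH:8]/[CH:2]=[CH2:3]` is common to both members: C6 carries the methyl group and C3 is an unsubstituted methylene end. The carbonyl partner `CCC[CH:4]=[O:1]` has its propyl group on C4, and in the other member `Clc1ccccc1[CH:4]=[O:1]` a 2-chlorophenyl group stands on that same carbon. Two bonds form, C3-C4 and C6-O1. The group we change stands directly on C4, an atom that gains a bond.

What would we look for from the structures alone? The forecaster reasoned that the diene would act as the electron donor and the carbonyl as the acceptor. It reasoned that anything pulling down the empty carbonyl orbital should bring the barrier down. The propyl chain would push density weakly into the carbonyl and would offer only weak dispersion in the endo arrangement. The aryl ring was expected to conjugate with the carbonyl and pull that orbital down, and the chlorine should pull it down further. Extra dispersion with the diene carbons should add to this in the endo arrangement. The ortho chlorine might cost something near the forming C3-C4 bond and might twist the ring out of conjugation. The forecaster judged that the gains would outweigh this cost, and it concluded that the 2-chlorophenyl member would have the lower barrier by a margin that the chlorine would keep in check.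

Energies are given in electronic energy at ωB97M-V/def2-TZVP//B3LYP-D3(BJ)/def2-SVP in the gas phase and a barrier is counted from the separated molecules, unless something else is named. The blind forecast that the 2-chlorophenyl member would have the lower barrier holds: the barrier in electronic energy above the separated molecules at ωB97M-V/def2-TZVP//B3LYP-D3(BJ)/def2-SVP in the gas phase for the propyl member, 23.8 kcal/mol, is higher than that for the 2-chlorophenyl member, 19.9 kcal/mol. On the size of the gap, the blind forecast of 2.0 kcal/mol for the gap by which the 2-chlorophenyl member would lie below the other, both barriers taken in electronic energy above the separated molecules at ωB97M-V/def2-TZVP//B3LYP-D3(BJ)/def2-SVP in the gas phase, came out 1.9 kcal/mol too small, which counts as a hit. Counted member against member, the barrier in electronic energy above the separated molecules at ωB97M-V/def2-TZVP//B3LYP-D3(BJ)/def2-SVP in the gas phase of the propyl member lies 3.9 kcal/mol above that of the 2-chlorophenyl member.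

Now we open up the two transition states, each endo, each with the reacting atoms in a ring of six atoms. By bond order is meant the Wiberg bond order in the IAO basis, by charge the IAO charge, at B3LYP-D3(BJ)/def2-SVP. We begin at the carbon that carries the changed group, where C3-C4 forms. The two members are about the same in the share of its change in bond order that C3-C4 has made, the charge on C3, the charge on C6 and the charge on O1, all at the transition state. The other new bond is C6-O1, and O1 is joined directly to C4. Here the share of its change in bond order that C6-O1 has made at the transition state of the 2-chlorophenyl member, 40%, is larger than that at the transition state of the propyl member, 34%. Within the propyl member, at the transition state of the propyl member, C3-C4 is further along than C6-O1. Back on C4 itself, the charge on C4 at the transition state of the propyl member, 0.18 e, is more positive than that at the transition state of the 2-chlorophenyl member, 0.15 e. Along the path, the transition state is central in both members. At the end of the step, the reaction energy in electronic energy between the separate, relaxed molecules of the two sides at ωB97M-V/def2-TZVP//B3LYP-D3(BJ)/def2-SVP in the gas phase for the 2-chlorophenyl member, -27.8 kcal/mol, and that for the propyl member, -28.0 kcal/mol, are about the same. We finish with a second pair of barriers: the barrier in electronic energy above the separated molecules at B3LYP-D3(BJ)/def2-SVP in the gas phase for the 2-chlorophenyl member, 15.3 kcal/mol, is lower than that for the propyl member, 19.3 kcal/mol.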